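Question: for the addition of `N=[C:1](N)[NH2:3]` to `C[C:7](=[O:5])O` that gives `[H]/N=C(\N)OC(C)(N)O`, describe the step from its structures and state how high its barrier stands at each level of theory applied to it.

Answer. At the saddle point the reacting atoms C7, N3, C1 and O5 form a ring of four atoms, and every bond that changes lies in it. In the labelled reaction `C[C:7](O)=[O:5].N=[C:1](N)[NH2:3]>>[H]/N=[C:1](\N)[O:5][C:7](C)(O)[NH2:3]`, C7 is the carbonyl carbon of the acid and O5 its carbonyl oxygen; C1 is the central carbon of the second molecule and N3 one of its amino nitrogens. C7-N3 forms and O5-C1 forms, while C1-N3 breaks. C7-O5, drawn double in the acid, drops to a single bond. The amino group thus passes from C1 to C7, and O5 takes its place on C1, so that O5 bridges the two carbons in the product. C7 ends with four substituents: the methyl group, the hydroxyl group, N3 and O5.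

The saddle point and the minima on both sides were optimised at B3LYP-D3(BJ)/def2-SVP; each further level is a single point on those structures. How high is the barrier for this exchange around the ring? What does each further level give for it, and what is the share of the dispersion term?

On the convention, barriers are counted from the separated molecules; unless something else is named they are given in electronic energy, in the gas phase, at B3LYP-D3(BJ)/def2-SVP. The geometry's own level yields a barrier of 48.0 kcal/mol in electronic energy above the separated molecules at B3LYP-D3(BJ)/def2-SVP in the gas phase.

With the dispersion term left out, the calculation gives a barrier of 53.4 kcal/mol in electronic energy above the separated molecules at B3LYP/def2-SVP//B3LYP-D3(BJ)/def2-SVP in the gas phase. Put as a difference, at B3LYP-D3(BJ)/def2-SVP, in electronic energy, the D3(BJ) dispersion term lowers the barrier, counted from the separated molecules, by 5.4 kcal/mol.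

Next comes a level with another functional and another basis set, which returns a barrier of 49.3 kcal/mol in electronic energy above the separated molecules at M06-2X/def2-TZVP//B3LYP-D3(BJ)/def2-SVP in the gas phase. For the shift, set against B3LYP-D3(BJ)/def2-SVP, M06-2X/def2-TZVP//B3LYP-D3(BJ)/def2-SVP raises the barrier, counted from the separated molecules, by 1.3 kcal/mol, both in electronic energy in the gas phase.

The last level on the same structures has a barrier of 48.6 kcal/mol in electronic energy above the separated molecules at ωB97M-V/def2-TZVP//B3LYP-D3(BJ)/def2-SVP in the gas phase. Here, set against B3LYP-D3(BJ)/def2-SVP, ωB97M-V/def2-TZVP//B3LYP-D3(BJ)/def2-SVP moves the barrier, counted from the separated molecules, by 0.7 kcal/mol, which counts as about the same, both in electronic energy in the gas phase.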